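`CC(C)(C)[N+:7](=[CH2:9])[O-:2].COC[C:3]#[CH:1]`

As drawn, the nitrone carbon C9 is a bare methylene end, with only hydrogens on it. Its nitrogen N7 carries a tert-butyl group, and its oxygen O2 carries the negative charge. On the alkyne, C1 is the terminal carbon with its hydrogen, and C3 carries a methoxymethyl group. The reaction is `CC(C)(C)[N+:7](=[CH2:9])[O-:2].COC[C:3]#[CH:1]>>COC[C:3]1=[CH:1][O:2][N:7](C(C)(C)C)[CH2:9]1`. As drawn, from left to right, this step is a 1,3-dipolar cycloaddition of a nitrone to an alkyne. The new bonds C9-C3 and O2-C1 close a ring of five atoms, C9-N7 drops to a single bond, and C3-C1 drops to a double bond.

The forecaster reasoned that C9 would be easy to reach with so little on it. It expected the tert-butyl group to affect the barrier only modestly. The methoxymethyl group should do little to polarize the triple bond. The forecaster judged that joining the substituted C3 to C9 would be the slightly less favoured direction. The alkyne should also have to begin to bend. The forecaster expected a barrier a little above that of a bare nitrone with acetylene. The forecaster reasoned that two new single bonds would replace two pi bonds. It thought that keeping a double bond in the product and neutralising the dipole would both help. The forecaster concluded that the step should run downhill.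

For the numbers that follow, energies are given in electronic energy at ωB97M-V/def2-TZVP//B3LYP-D3(BJ)/def2-SVP in the gas phase and a barrier is counted from the separated molecules, unless something else is named. The calculation gives the saddle point a 12.2 kcal/mol barrier in electronic energy above the separated molecules at ωB97M-V/def2-TZVP//B3LYP-D3(BJ)/def2-SVP in the gas phase. The blind forecast of 17.0 kcal/mol for the barrier in electronic energy above the separated molecules at ωB97M-V/def2-TZVP//B3LYP-D3(BJ)/def2-SVP in the gas phase came out 4.8 kcal/mol too high.

Zero-point energy is the first correction, and with it the climb comes to a 13.5 kcal/mol barrier in electronic energy with zero-point energy above the separated molecules at ωB97M-V/def2-TZVP//B3LYP-D3(BJ)/def2-SVP in the gas phase. Enthalpy comes next, with a 13.0 kcal/mol barrier in enthalpy above the separated molecules at ωB97M-V/def2-TZVP//B3LYP-D3(BJ)/def2-SVP in the gas phase. Free energy follows, with a 26.4 kcal/mol barrier in free energy (harmonic, 1 atm) above the separated molecules at ωB97M-V/def2-TZVP//B3LYP-D3(BJ)/def2-SVP in the gas phase. A different treatment of the low modes gives a 27.1 kcal/mol barrier in free energy (low modes after Grimme, 1 atm) above the separated molecules at ωB97M-V/def2-TZVP//B3LYP-D3(BJ)/def2-SVP in the gas phase.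

A standard state is the reference concentration at which a free energy is quoted: for a dissolved species a fixed amount of substance per litre, and for a gas a fixed pressure. With the reference changed, the calculation reaches a 24.5 kcal/mol barrier in free energy (harmonic, 1 M) above the separated molecules at ωB97M-V/def2-TZVP//B3LYP-D3(BJ)/def2-SVP in the gas phase. The same change on the low-mode route leaves a 25.2 kcal/mol barrier in free energy (low modes after Grimme, 1 M) above the separated molecules at ωB97M-V/def2-TZVP//B3LYP-D3(BJ)/def2-SVP in the gas phase.

The path ends with a reaction energy that comes to -42.8 kcal/mol in electronic energy between the minima at the two ends of the path at B3LYP-D3(BJ)/def2-SVP in the gas phase. The step shows a reaction energy that comes to -45.1 kcal/mol in electronic energy between the minima at the two ends of the path at ωB97M-V/def2-TZVP//B3LYP-D3(BJ)/def2-SVP in the gas phase. The calculation finds a reaction energy that comes to -51.3 kcal/mol in electronic energy between the separate, relaxed molecules of the two sides at ωB97M-V/def2-TZVP//B3LYP-D3(BJ)/def2-SVP in the gas phase. The blind forecast of -45.0 kcal/mol for the reaction energy in electronic energy between the separate, relaxed molecules of the two sides at ωB97M-V/def2-TZVP//B3LYP-D3(BJ)/def2-SVP in the gas phase came out 6.3 kcal/mol too high.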